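`F[C@@:1]1(CC2CCCC2)[N:3]=[N:5]1`

Look first at C1 in the step as drawn, `F[C@@:1]1(CC2CCCC2)[N:3]=[N:5]1>>F[C:1]CC1CCCC1.[N:3]#[N:5]`: it carries a fluorine atom and a methylene group, and that methylene group leads on to a cyclopentyl ring, while N3 and N5 carry no substituent at all. As drawn, from left to right, this step is a loss of dinitrogen from a diazirine to a carbene. What is the molecule on the left? It is the diazirine, a three-membered ring of one carbon and two nitrogen atoms. Within that ring, C1 is singly bonded to both nitrogens, and N3 and N5 are joined by a double bond. What stands on the right? Two separate molecules: one is the carbene `F[C:1]CC1CCCC1`, the other is dinitrogen, `[N:3]#[N:5]`. Which bonds are gone? C1-N3 breaks and C1-N5 breaks, and these are the two bonds that tie the nitrogen pair to carbon. Which bonds are new between atoms that stood apart on the left? You will find none on the product side. N3-N5 is drawn double in the diazirine and triple in dinitrogen. Now count the neighbours of C1 on the right: you find two, the fluorine atom and the methylene carbon, and the carbene centre is C1 itself.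

By reaction energy is meant the difference between the separate, relaxed molecules of the two sides; only the level of the energy changes: the geometries are those of B3LYP-D3(BJ)/def2-SVP; the energies are electronic, in the gas phase. This step's reaction energy is 14.3 kcal/mol at B3LYP-D3(BJ)/def2-SVP and 7.0 kcal/mol at B3LYP-D3(BJ)/def2-TZVP, a shift of -7.3 kcal/mol. For this class (107 counted steps), the shift has its median at -7.9 kcal/mol; -8.5 kcal/mol to -7.2 kcal/mol holds eight of ten; this step is among those counted and lies inside that span. As to a further step of the class, the estimate of the reaction energy at B3LYP-D3(BJ)/def2-TZVP is the value at B3LYP-D3(BJ)/def2-SVP less 7.9 kcal/mol, allowing 0.7 kcal/mol (how far the span above reaches from its median); it is the shift's spread that the margin measures: how near either level comes to the true value is another matter. On this step: 14.3 kcal/mol less 7.9 kcal/mol gives 6.4 kcal/mol, against 7.0 kcal/mol at B3LYP-D3(BJ)/def2-TZVP, a gap of 0.6 kcal/mol, inside the margin.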